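`CC[C:5]#[N+:6][N-:7]C.CCC[C:4]#[N:2]`

What happens to the barrier of this ring closure when the ethyl group on C5 is exchanged for a trifluoromethyl group? Nothing can be judged until the structures are on the table. The ethyl member runs as `CC[C:5]#[N+:6][N-:7]C.CCC[C:4]#[N:2]>>CCC[c:4]1[n:7](C)[n:6][c:5](CC)[n:2]1`. The trifluoromethyl member uses `C[N-:7][N+:6]#[C:5]C(F)(F)F` in place of `CC[C:5]#[N+:6][N-:7]C` and meets the same partner, `CCC[C:4]#[N:2]`. In both, C5-N2 and N7-C4 form, and the product carries a ring of five atoms: C5, N6, N7, C4 and N2. The changed group sits directly on C5, an atom that gains a bond.

What has to be known, then? How high is each barrier? Do the two forming bonds keep pace in each member? Where does the charge stand at each transition state?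

Energies first, and their terms have to be fixed: barriers are counted from the separated molecules; unless something else is named they are given in electronic energy, in the gas phase, at ωB97M-V/def2-TZVP//B3LYP-D3(BJ)/def2-SVP. In the calculation, from the ethyl member to the trifluoromethyl member the barrier in electronic energy above the separated molecules at ωB97M-V/def2-TZVP//B3LYP-D3(BJ)/def2-SVP in the gas phase goes up by 1.7 kcal/mol, from 6.8 kcal/mol to 8.5 kcal/mol.

What do the two transition states look like? Again the terms need fixing: by bond order is meant the Wiberg bond order in the IAO basis, by charge the IAO charge, at B3LYP-D3(BJ)/def2-SVP. How far have the forming bonds come? The mean share of their change in bond order that the two forming bonds have made at the transition state of the ethyl member, 18%, and that at the transition state of the trifluoromethyl member, 17%, are about the same, and the transition state is early in both members. Do C5-N2 and N7-C4 keep pace with each other? At the transition state of the ethyl member, C5-N2 and N7-C4 are about equally far along. Set side by side, the synchronicity at the transition state of the ethyl member, 0.97, is larger than that at the transition state of the trifluoromethyl member, 0.64. Where does the step end? For the finished ring, the reaction energy in electronic energy between the separate, relaxed molecules of the two sides at ωB97M-V/def2-TZVP//B3LYP-D3(BJ)/def2-SVP in the gas phase for the trifluoromethyl member, -87.7 kcal/mol, is lower than that for the ethyl member, -86.1 kcal/mol.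

Now the charges, atom by atom. C5 carries the changed group. What charge does it hold at each transition state? The charge on C5 at the transition state of the ethyl member, 0.11 e, is more positive than that at the transition state of the trifluoromethyl member, -0.01 e. For the ends of N7-C4, the charge on N7 at the transition state of the ethyl member, -0.28 e, is more negative than that at the transition state of the trifluoromethyl member, -0.24 e, and the charge on C4 at the transition state of the ethyl member, 0.15 e, is more negative than that at the transition state of the trifluoromethyl member, 0.18 e. That leaves N2, the atom that C5 binds. What charge does it hold? The charge on N2 at the transition state of the ethyl member, -0.31 e, is more negative than that at the transition state of the trifluoromethyl member, -0.24 e.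

Does the charge on N2 go along with the barrier here?

In this pair the lower barrier in electronic energy above the separated molecules at ωB97M-V/def2-TZVP//B3LYP-D3(BJ)/def2-SVP in the gas phase goes with the more negative charge on N2 at the transition state.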